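`C[Si](C)(C)O[CH2:3][CH2:1][O:5][CH:9]=[O:8]`

The structures as drawn put a trimethylsilyloxy group on C3 and the alkyl oxygen of a formate ester, O5, on C1: `C[Si](C)(C)O[CH2:3][CH2:1][O:5][CH:9]=[O:8]>>C[Si](C)(C)O[CH:3]=[CH2:1].[O:5]=[CH:9][OH:8]`. As drawn, from left to right, this step is an ester pyrolysis (syn elimination of an acid from a carboxylic or carbonic ester).

The reactant `C[Si](C)(C)O[CH2:3][CH2:1][O:5][CH:9]=[O:8]` is a two-carbon chain with an oxygen at each end. One of these oxygens carries the silicon, which bears three methyl groups. The other is O5, bonded to the formyl carbon C9, and C9 bears one hydrogen and the carbonyl oxygen O8. C3 bears two hydrogens, one of them H3, besides the silyloxy oxygen and C1. C1 bears two hydrogens besides O5 and C3. The silicon and its oxygen stand outside the bonds that change.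

Across the arrow, the carbonyl oxygen O8 takes H3 from C3: the H3-O8 bond forms and the H3-C3 bond breaks. The C1-O5 bond breaks in the same step, and one molecule gives two. C3-C1 rises to a double bond, O5-C9 rises to a double bond, and C9-O8 drops to a single bond. At the saddle point the reacting atoms form a ring of six atoms, running H3, C3, C1, O5, C9, O8.

New in the products are the carbon-carbon double bond of the silyl enol ether `[CH2:1]=[CH:3]O[Si](C)(C)C`, where C3 keeps the silyloxy group and one hydrogen and C1 is a methylene end, and the hydroxyl group of formic acid, `[O:5]=[CH:9][OH:8]`, where the former H3 now sits on O8 and O5 is the carbonyl oxygen.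

Both barriers are electronic energies in the gas phase, counted from the reactant at its lowest located minimum, on geometries from B3LYP-D3(BJ)/def2-SVP. From B3LYP/def2-SVP to B3LYP-D3(BJ)/def2-SVP this step's barrier goes from 53.2 kcal/mol to 52.1 kcal/mol: by -1.1 kcal/mol. The class's own record, 202 steps computed alike: a median move of -0.2 kcal/mol, eight of ten from -1.0 kcal/mol to +0.7 kcal/mol: this step lies under the lower end of that span. Between B3LYP/def2-SVP and B3LYP-D3(BJ)/def2-SVP the class's median move is small, -0.2 kcal/mol: on a next step of this class computed alike it is the allowance that counts: 0.9 kcal/mol around the barrier at B3LYP/def2-SVP with the median added, as in eight of ten or more of these steps. On this step itself 53.2 kcal/mol with the median added gives 53.0 kcal/mol, 0.9 kcal/mol from the 52.1 kcal/mol at B3LYP-D3(BJ)/def2-SVP: within that allowance; the allowance is the longer of the span's two sides, so a step beyond the span's nearer end can still lie within the allowance; taken as it is, the barrier at B3LYP/def2-SVP misses that at B3LYP-D3(BJ)/def2-SVP by 1.1 kcal/mol; this step is one of the 202 steps counted.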